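How high is the barrier to each of the two alkenes that this fluorinated ring sulfone can give when it loses sulfur dioxide?

Let us begin with the drawing: `C[C@@H:2]1[C:6](F)=[CH:8][CH2:4][S:9]1(=O)=O`. The ring has five atoms: S9, C2, C6, C8 and C4. S9 carries two oxygens. C2 sits next to sulfur and carries a methyl group and a hydrogen, and it is the one stereocentre of the molecule. C6 carries the fluorine and is joined by the drawn double bond to C8, which has one hydrogen. C4 stands on the other side of sulfur and is a methylene.

Now let us count what has to change. The C2-S9 bond breaks and the C4-S9 bond breaks. That frees sulfur dioxide and leaves a chain of four carbons. Along that chain, C2-C6 rises to a double bond, C8-C4 rises to a double bond, and C6-C8 drops to a single bond.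

Both paths make and break this same set of bonds. They differ in the name of the new double bond at C2-C6. The Z-alkene path is `C[C@@H:2]1[C:6](F)=[CH:8][CH2:4][S:9]1(=O)=O>>C/[CH:2]=[C:6](\F)[CH:8]=[CH2:4].O=[S:9]=O`, and its product has the methyl group on the same side of that double bond as the fluorine. The E-alkene path is `C[C@H:2]1[C:6](F)=[CH:8][CH2:4][S:9]1(=O)=O>>C/[CH:2]=[C:6](/F)[CH:8]=[CH2:4].O=[S:9]=O`, drawn from the ring with the opposite configuration at C2, and its product has the methyl group on the same side as C8. The two drawn rings are mirror images, and either enantiomer can take either path.

What might one say from the structures alone? The forecaster reasoned that the two ring carbons bound to sulfur would turn in the same sense (a mistake, since in a thermal reaction of this kind they turn in opposite senses) and that the diene would be born in its cisoid shape. The one choice left would then be the swing of the methyl group on C2, outward or inward. The forecaster judged that the Z-alkene would come from the outward swing and that the E-alkene would come from the inward one. An inward methyl group would be pressed against the inward hydrogen on C4, and that contact should raise the barrier. An outward methyl group would lie beside the fluorine, but the forecaster thought that this cost would be small. The forecaster expected that the Z-alkene path would have the lower barrier, by a gap typical of an alkyl group forced inward.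

What follows is electronic energy at ωB97M-V/def2-TZVP on geometries from B3LYP-D3(BJ)/def2-SVP in the gas phase wherever nothing else is named, with each barrier counted from the reactant at its lowest located minimum. On the pair of barriers, the blind forecast that the Z-alkene path would have the lower barrier holds: the barrier in electronic energy above the reactant at its lowest located minimum at ωB97M-V/def2-TZVP//B3LYP-D3(BJ)/def2-SVP in the gas phase on the Z-alkene path, 31.9 kcal/mol, is lower than that on the E-alkene path, 37.0 kcal/mol. The blind forecast of 2.5 kcal/mol for the gap by which the Z-alkene path would lie below the other, both barriers taken in electronic energy above the reactant at its lowest located minimum at ωB97M-V/def2-TZVP//B3LYP-D3(BJ)/def2-SVP in the gas phase, came out 2.6 kcal/mol too small.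

In the calculation, the barrier in electronic energy above the reactant at its lowest located minimum at ωB97M-V/def2-TZVP//B3LYP-D3(BJ)/def2-SVP in the gas phase of the Z-alkene path lies 5.1 kcal/mol below that of the E-alkene path. The Z-alkene path is favoured over the E-alkene path, of the paths computed.

What do the two saddle points look like? A word on terms comes in here: charges are IAO charges and bond orders are Wiberg bond orders in the IAO basis, at B3LYP-D3(BJ)/def2-SVP. Where does each one stand on the way from ring to diene? The transition state is central in both paths. Next come the two bonds to sulfur and the two carbons that lose them: the two paths are about the same in the share of its change in bond order that C2-S9 has made, the share of its change in bond order that C4-S9 has made, the charge on C2 and the charge on C4, all at the transition state. Now look at the sulfur atom on its way out: the optimised structures have a charge of 1.52 e on S9 at the Z-alkene transition state, and beside it a charge of 1.50 e on S9 at the E-alkene transition state.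

What about the other end of each path, with diene and sulfur dioxide apart? The reaction energy in electronic energy between the separate, relaxed molecules of the two sides at ωB97M-V/def2-TZVP//B3LYP-D3(BJ)/def2-SVP in the gas phase on the Z-alkene path, 13.9 kcal/mol, is lower than that on the E-alkene path, 15.6 kcal/mol.

One more look at the barriers remains, this time on the level of theory that gave the geometries. The barrier in electronic energy above the reactant at its lowest located minimum at B3LYP-D3(BJ)/def2-SVP in the gas phase on the E-alkene path, 22.4 kcal/mol, is higher than that on the Z-alkene path, 18.4 kcal/mol.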